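The reactant, `CCC[C:1]1([N+:3](=[O:4])[O-:6])CCC[CH2:2]1`, is a cyclopentane that carries two groups on a single ring carbon. That carbon is C1: it bears the nitro group through the bond C1-N3, and beside that group a propyl chain, which leaves C1 with no hydrogen of its own. Its neighbour in the ring, C2, is a methylene carbon, and H2 is one of the two hydrogens on it. The product side holds two molecules, the propyl-substituted cyclopentene `CCC[C:1]1=[CH:2]CCC1` and nitrous acid, `[N:3](=[O:4])[OH:6]`. As drawn, from left to right, this step is a five-centre loss of nitrous acid from a nitroalkane. Two drawn bonds break, and they stand on neighbouring ring carbons: C1-N3 and H2-C2. One bond forms, H2-O6, and it joins the hydrogen taken from C2 to an oxygen of the nitro group. Both atoms that part from the ring, N3 and H2, end up in the same product molecule. Between C1 and C2, which have each lost a bond, C2-C1 rises to a double bond, and this is the one double bond of the cyclopentene. The oxygen that receives H2 is O6, the atom of the nitro group drawn with the negative formal charge, while N3 is drawn with the positive one and O4 is the doubly bonded oxygen. On the product side, O6 is the hydroxyl oxygen of nitrous acid, and N3 and O6 are drawn with zero formal charge. A single level serves throughout, B3LYP-D3(BJ)/def2-SVP in the gas phase, for geometries and harmonic frequencies too; both reaction energies are taken between the separate, relaxed molecules of the two sides, the reactant side's energy being taken off the product side's; throughout this class one molecule becomes two. A correction of -4.1 kcal/mol leads from this step's reaction energy of 25.9 kcal/mol in electronic energy to 21.8 kcal/mol with zero-point energy. The correction is a change in zero-point energy, the energy that every vibration keeps even at absolute zero: where one molecule splits, some of its vibrations turn into translation and rotation of the two parts, which takes from the product side's zero-point energy. For the 8,900 computed steps of whatever class in which one molecule becomes two, the largest with 27 non-hydrogen atoms, -3.7 kcal/mol is the median correction, and from -5.0 kcal/mol to -2.4 kcal/mol lie four in five; for a step whose class is not counted, that gives the rule by the count of molecules: electronic reaction energy less 3.7 kcal/mol, margin 1.3 kcal/mol. Within the class, over 94 counted steps, the correction has its median at -4.4 kcal/mol; -4.7 kcal/mol to -3.8 kcal/mol holds four of five; the step told here stands inside that range. Knowing the class sharpens the estimate: take 4.4 kcal/mol off the electronic reaction energy of a further step to reach the one with zero-point energy, margin 0.6 kcal/mol (how far that range reaches from its median: at least four in five of the counted steps stay within that margin); such a margin covers the correction alone and says nothing of how accurate either reaction energy is. For this step the count of molecules alone leads to 22.2 kcal/mol, the calculation to 21.8 kcal/mol: a gap of 0.4 kcal/mol, inside the count's margin of 1.3 kcal/mol. By the class's median, 25.9 kcal/mol less 4.4 kcal/mol, the estimate for this step is 21.5 kcal/mol: a gap of 0.3 kcal/mol to the computed 21.8 kcal/mol, inside the class's margin of 0.6 kcal/mol; the nearer estimate is the class's.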